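`COc1ccccc1[S@:6](=O)[O:7][CH2:3][C:1]#[CH:9]`

The bonds that have to be made and broken, C9-S6 and C3-O7, stand in the labelled reaction `COc1ccccc1[S@:6](=O)[O:7][CH2:3][C:1]#[CH:9]>>COc1ccccc1[S@@:6](=O)([CH:9]=[C:1]=[CH2:3])=[O:7]`. As drawn, from left to right, this step is a [2,3] rearrangement of a propargyl sulfinate to an allenyl sulfone. On the left, S6 is a stereocentre bonded to three atoms: a doubly bonded oxygen, O7 by a single bond, and a benzene ring that bears a methoxy group ortho to the sulfur. O7 links S6 to C3, a methylene carbon joined to C1, and C1 is triple-bonded to C9, the terminal alkyne carbon with its one hydrogen. Three atoms, O7, C3 and C1, separate S6 from C9 in this molecule. On the right, S6 is bonded to four atoms: the same ring, two doubly bonded oxygens, one of them O7, and C9. C9-S6 is the new bond, and C3-O7 is lost. C1-C3 rises to a double bond, O7-S6 rises to a double bond, and C9-C1, triple on the left, is double on the right. The product chain is an allene: C9 carries its hydrogen and the sulfonyl sulfur, C1 carries no hydrogen and stands between two double bonds, and C3 is a methylene end with two hydrogens. By reaction energy is meant the difference between the reactant and the product, each at its lowest located minimum; only the level of the energy changes: the geometries are those of B3LYP-D3(BJ)/def2-SVP; the comparison is of electronic energies in the gas phase. The reaction energy of this step is -0.8 kcal/mol at B3LYP-D3(BJ)/def2-SVP, -15.5 kcal/mol at B3LYP-D3(BJ)/def2-TZVP: the reaction energy shifts by -14.7 kcal/mol. For this class (78 counted steps), the shift has a median of -14.3 kcal/mol, eight of ten from -15.3 kcal/mol to -13.1 kcal/mol; this step is among those counted and lies inside that span. For a further step of this class, take 14.3 kcal/mol off the value at B3LYP-D3(BJ)/def2-SVP, and the result estimates its reaction energy at B3LYP-D3(BJ)/def2-TZVP; the margin is 1.2 kcal/mol (how far the span above reaches from its median); such a margin covers the move from one level to the other and says nothing of the error left at the second. This step by the rule: -0.8 kcal/mol less 14.3 kcal/mol comes to -15.1 kcal/mol; the calculation at B3LYP-D3(BJ)/def2-TZVP has -15.5 kcal/mol, a gap of 0.4 kcal/mol, inside the margin.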